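What changes in this step, atom by atom, and how far apart do its two reaction energies stand?

Let us begin with the groups around the reacting atoms in the drawing: `COC[C:9]([C-:5](C#N)[N+:4](c1ccccc1)=[CH2:3])=[O:6]>>COC[C:9]1=[C:5](C#N)[N:4](c2ccccc2)[CH2:3][O:6]1`. As drawn, from left to right, this step is a ring closure of an acyl azomethine ylide to a 4-oxazoline.

Take the left side slowly, one atom at a time. It is a single molecule with two formal charges, a plus and a minus. C3 is a methylene end, joined by a double bond to N4. N4 bears the phenyl group and the positive charge. C5 bears the cyano group and the negative charge, and it links N4 to C9. C9 is a carbonyl carbon with the methoxymethyl group on it, and O6 is its oxygen. Now trace the chain O6, C9, C5, N4, C3, and you will see that O6 and C3 are its two ends.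

Next, read across to the right side. This is again a single molecule, now neutral, built around a five-membered ring that holds one oxygen and one nitrogen. The new bond is C3-O6, and it joins the methylene end to the carbonyl oxygen. That is the one bond the drawing adds, and no pair of atoms loses its bond altogether. The changes elsewhere are changes of drawn order. N4-C3 drops to a single bond. C9-O6 drops to a single bond as well. C5-C9 rises to a double bond. The formal charges on N4 and C5 are gone on the right.

Energies, geometries and harmonic frequencies alike come from B3LYP-D3(BJ)/def2-SVP, gas phase; the two reaction energies told here are taken between the reactant and the product, each at its lowest located minimum, as the product side's energy less the reactant side's; throughout this class one molecule becomes another; for the free energies every species is an ideal gas at 1 atm and 298.15 K; the entropy term is minus the temperature times the change of entropy, product side less reactant side, a plus sign for entropy lost. This step has an electronic reaction energy of -7.6 kcal/mol; in free energy it stands at -5.7 kcal/mol: a correction of +1.9 kcal/mol. As many molecules come out as went in, so free motion is neither won nor lost to speak of: the entropy term alone comes to +0.7 kcal/mol; beside the entropy term stands +1.2 kcal/mol of zero-point energy and thermal enthalpy. Leaving the class aside and counting all 17,607 computed steps in which one molecule becomes another, none larger than 26 non-hydrogen atoms, the correction has a median of +0.1 kcal/mol, and four in five lie between -1.6 kcal/mol and +3.1 kcal/mol; so the rule by the count of molecules reads, for a step of no known class: its electronic reaction energy unchanged, with 3.0 kcal/mol as the margin. In this one class 55 steps are counted: median correction +1.3 kcal/mol, four fifths of them between +0.8 kcal/mol and +1.8 kcal/mol; the step told here stands over that range. With the class known, add 1.3 kcal/mol to a further step's electronic reaction energy to get the one in free energy, with a margin of 0.5 kcal/mol, and at least four in five of the counted corrections lie that near the median; both margins are on the correction between the two kinds of energy, neither on the level's own error. Here the rule by the count of molecules leaves -7.6 kcal/mol as it stands, and the calculation gives -5.7 kcal/mol: a gap of 1.9 kcal/mol, inside that rule's margin of 3.0 kcal/mol. Worked with the class's median, -7.6 kcal/mol plus 1.3 kcal/mol comes to -6.3 kcal/mol, which lies 0.6 kcal/mol from the computed -5.7 kcal/mol, outside the class's margin of 0.5 kcal/mol; of the two the class's rule lands nearer.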